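Student: How does the formyl group get from nitrogen to carbon in this molecule, and how high is the climb?

Let us look at what is drawn. The reactant is `C/[CH:2]=[C:1](\O)[NH:6][CH:9]=O`. C1 bears a hydroxyl group and is doubly bonded to C2, which carries a methyl group and one hydrogen. C1 is also joined to N6, and N6 holds one hydrogen and the formyl carbon C9. The product is `[H]/[N:6]=[C:1](\O)[CH:2](C)[CH:9]=O`. In it the formyl group sits on C2, and N6 is doubly bonded to C1. So two bonds are exchanged as drawn: C9-C2 forms and N6-C9 breaks. Alongside them, N6-C1 rises to a double bond and C1-C2 drops to a single bond. The four reacting atoms C9, C2, C1 and N6 make a ring of four atoms at the transition state.

What would one expect from the structures alone? The forecaster reasoned that nitrogen and the hydroxyl group both push electron density onto C2, and it reasoned that the formyl carbon would be a good electrophile. The forecaster pictured C2 attacking C9 within the small ring. It expected the carbon-carbon bond to build up ahead of the loss of the nitrogen-carbon bond, and it expected formation and cleavage to show as two distinct stages over a single saddle point. The forecaster thought that the carbonyl oxygen could take part in the cyclic electron flow, which should keep the cost down. It also held that the small ring and the loss of amide conjugation would still make the step costly. The forecaster judged the two sides of the reaction to be close in energy, so it expected a transition state about midway along the path.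

Now we walk the path, and two conventions come in beforehand. On energies, barriers are counted from the minimum at the reactant end of the path; unless something else is named they are given in electronic energy, in the gas phase, at B3LYP-D3(BJ)/def2-SVP. On bonding, bond orders are Wiberg bond orders in the IAO basis and charges are IAO charges.

Look at the start of the stretch, at the gap between C9 and C2 and at the bond that still holds the formyl group on nitrogen: at 1% of the stretch of the path in which the bonds change the electronic energy at B3LYP-D3(BJ)/def2-SVP in the gas phase is 11.5 kcal/mol above the minimum at the reactant end of the path, with C9-C2 at 2.61 Å (bond order 0.04), N6-C9 at 1.41 Å (1.07).

The next thing to watch is the top of the profile, with the same two bonds in view. There, at 63% of that stretch the energy is 47.4 kcal/mol, with C9-C2 at 1.91 Å (bond order 0.54), N6-C9 at 1.62 Å (0.69). For the height of the climb the calculation gives a 47.4 kcal/mol barrier in electronic energy above the minimum at the reactant end of the path at B3LYP-D3(BJ)/def2-SVP in the gas phase. Beside it stands a 47.0 kcal/mol barrier in electronic energy above the minimum at the reactant end of the path at ωB97M-V/def2-TZVP//B3LYP-D3(BJ)/def2-SVP in the gas phase. On the height, the blind forecast of 35.0 kcal/mol for the barrier in electronic energy above the minimum at the reactant end of the path at B3LYP-D3(BJ)/def2-SVP in the gas phase came out 12.4 kcal/mol too low.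

Where does this top lie among the bond changes? On its position, the blind forecast that the transition state would be central holds: judged by how far the bond changes have come, the transition state is central.

Do the two bonds change one after the other? The calculation finds that C9-C2 reaches half of its change at 61% of the stretch of the path in which the bonds change, and that N6-C9 reaches half of its change at 67% of that stretch. On the sequence, the blind forecast that C9-C2 would change before N6-C9 along the path has the numbers leaning for it: they put C9-C2 ahead, though not by enough on every measure for a firm call.

And how is the path divided? On its shape, the forecast that the path would run in two stages does not hold: along the path the bonds change in one stage.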